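Two bonds have to be made in `C[N+:7](=[CH2:5])[N-:4]C(=O)C(F)(F)F.C[C:1](CO)=[CH2:2]>>C[N:7]1[CH2:5][CH2:2][C@@:1](C)(CO)[N:4]1C(=O)C(F)(F)F`: C5-C2 and N4-C1. C5-N7 drops to a single bond, and C2-C1 drops to a single bond as well. Every atom of the two partners is still there in the product `CN1CC[C@@](C)(CO)N1C(=O)C(F)(F)F`, which holds a five-membered ring.

The step drawn here, read from left to right, is a 1,3-dipolar cycloaddition of an azomethine imine to an alkene.

Check the atoms one by one. C5 is the methylene end of the dipole, double-bonded to N7. N7 carries a methyl group and the formal positive charge. N4, bonded to N7, carries the formal negative charge and the trifluoroacetyl group. In the alkene, C2 is a bare methylene end, and C1 bears a methyl group and a hydroxymethyl group. So C5 ends up joined to C2 and N4 to C1, and the ring runs through N7, C5, C2, C1 and N4.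

Any number needs its terms fixed: unless the sentence names something else, read every energy as electronic energy at B3LYP-D3(BJ)/def2-SVP in the gas phase and every barrier as measured from the complex of the two partners. For the bonds, by bond order is meant the Wiberg bond order in the IAO basis.

The transition state of this path has the exo shape. Where does it lie? 27% of the stretch of the path in which the bonds change lies before the transition state. Is that early or late? Early or late is judged here by the bond orders: on average the two forming bonds have come 23% of their way at the transition state (early under 40%, late over 60%), which makes it early; the place on the way, in per cent of the stretch, is a second measure.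

The atoms to watch now are C5 and C2, then N4 and C1. 25% of the way along the stretch of the path in which the bonds change, the electronic energy at B3LYP-D3(BJ)/def2-SVP in the gas phase lies 4.3 kcal/mol above the complex of the two partners; C5-C2 measures 2.25 Å (bond order 0.31), N4-C1 measures 2.61 Å (0.12).

How high does the path go at its saddle point? The computed climb comes out as a 4.4 kcal/mol barrier at B3LYP-D3(BJ)/def2-SVP in the gas phase, in electronic energy, above the complex of the two partners. Beside it stands a 7.2 kcal/mol barrier at ωB97M-V/def2-TZVP//B3LYP-D3(BJ)/def2-SVP in the gas phase, in electronic energy, above the complex of the two partners.

Do the two new bonds form together, or one after the other? Along the path N4-C1 lags behind C5-C2. At which place does each bond reach the middle of its change? C5-C2 reaches half of its change at 37% of the stretch of the path in which the bonds change, and N4-C1 reaches half of its change at 64% of that stretch.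

How long are C5-C2 and N4-C1 at the midway mark of the stretch, and where is the energy by then? 50% of the way along the stretch of the path in which the bonds change, the electronic energy at B3LYP-D3(BJ)/def2-SVP in the gas phase lies 2.9 kcal/mol below the complex of the two partners; C5-C2 measures 1.80 Å (bond order 0.74), N4-C1 measures 2.40 Å (0.32). From the point at 50% of that stretch the energy has 43.8 kcal/mol yet to fall to the minimum at the product end of the path. The step as a whole carries a reaction energy of -46.7 kcal/mol at B3LYP-D3(BJ)/def2-SVP in the gas phase, in electronic energy, between the minima at the two ends of the path.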